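On my page the reaction reads `C/[N:8]=[N+:5](\C)[N-:4]C(=O)C(F)(F)F.COC(=O)[CH:1]=[CH2:2]>>COC(=O)[C@@H:1]1[N:8](C)[N:5](C)[N:4](C(=O)C(F)(F)F)[CH2:2]1`. I go through the groups around the reacting atoms before anything else. The nitrogen partner is a chain of three nitrogens. N8 carries a methyl group and is double-bonded to N5. N5, the middle atom, carries the second methyl group and the formal plus charge. N4, at the other end, carries the formal minus charge and a trifluoroacetyl group, and the carbonyl carbon of that group bears the trifluoromethyl group. The other partner is methyl acrylate. C1 carries the methyl ester group and one hydrogen, and C2 is the bare methylene end of the double bond C1-C2.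

Now the bonds. N8 ends up on C1, the carbon with the ester, and N4 ends up on C2, the methylene carbon. N8-C1 forms and N4-C2 forms in the same step. N8-N5 drops to a single bond, and C1-C2 drops to a single bond. The formal charges on N5 and N4 are gone on the product side. N5 takes no new bond to carbon: it keeps its methyl group and stays between N8 and N4. C1 becomes a stereocentre, drawn with one configuration. The product `COC(=O)[C@H:1]1[CH2:2][N:4](C(=O)C(F)(F)F)[N:5](C)[N:8]1C` is a saturated five-membered ring of three nitrogens and two carbons. Going round it from the ester carbon, the atoms run C1, N8, N5, N4, C2, and back to C1. Each ring nitrogen keeps the group it came with: methyl on N8, methyl on N5, trifluoroacetyl on N4. How high is the pass on the way to that ring?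

Energies are electronic, at B3LYP-D3(BJ)/def2-SVP; the barrier is counted from the complex of the two partners; each number in a solvent rests on single points at the gas-phase geometries and is set against the gas phase; 0.5 kcal/mol or less counts as about the same. The calculation gives this step a barrier of 9.1 kcal/mol in the gas phase. That saddle point has the endo shape, with the ester carbonyl group s-cis to the double bond C1-C2. With the conductor-like model, acetonitrile raises the barrier by 2.6 kcal/mol; toluene raises it by 1.4 kcal/mol. With SMD, acetonitrile raises the barrier by 2.5 kcal/mol; toluene raises it by 0.7 kcal/mol. The two continuum models part most for toluene: SMD gives a barrier 0.7 kcal/mol lower than the conductor-like model. The trifluoroacetyl group stays whole on N4 and the ester group stays whole on C1 in the product as drawn. By charge is meant the IAO charge. The labelled atoms are N8, N5 and N4 of the nitrogen chain and C1 and C2 of the acrylate double bond: N8-C1 forms, N4-C2 forms, N8-N5 drops to a single bond and C1-C2 drops to a single bond. Signs aside, the labelled atoms bear 0.23 e less charge at the transition state than at the reactant end of the path. In every 100 steps computed alike whose labelled atoms bear over 0.10 e less charge, signs aside, at the transition state, acetonitrile in the conductor-like model lowers the barrier in 31, raises it in 33 and leaves it about the same in 36: this step belongs to the 33 with the higher barrier; in SMD acetonitrile raises this step's barrier.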